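Begin with the ring of atoms in which the bonds change: at the saddle point of `CC[c:4]1o[cH:3][cH:7][cH:6]1.Fc1cc(F)cc([CH:8]=[O:1])c1>>CC[C@:4]12O[C@H:3]([CH:7]=[CH:6]1)[C@@H:8](c1cc(F)cc(F)c1)[O:1]2`, the reacting atoms C3, C7, C6, C4, O1 and C8 form a ring of six atoms, and the shape of this transition state is exo.

What can you read off the drawing? On the left you have a five-membered ring with one oxygen in it, carrying the ethyl group on C4, and an aldehyde whose carbon C8 carries the difluorophenyl ring. As drawn, from left to right, this step is a hetero-Diels-Alder reaction of a diene with a heterodienophile. Which bonds must change? C3-C8 forms and C4-O1 forms, so two new bonds appear. C8-O1 drops to a single bond. And the five-membered ring? C3-C7 and C6-C4 each drop to a single bond, while C7-C6 rises to a double bond. On the right, the old ring oxygen bridges C3 and C4, and C4 carries two oxygen atoms.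

The saddle point and the minima on both sides were optimised at B3LYP-D3(BJ)/def2-SVP, and every other level here is a single point on those structures. Two questions are open. How high is the barrier at each level? And how far does each level stand from the geometry's own?

Unless the sentence names something else, read every energy as electronic energy at B3LYP-D3(BJ)/def2-SVP in the gas phase and every barrier as measured from the separated molecules. At the geometry's own level, the calculation gives a barrier of 20.6 kcal/mol in electronic energy above the separated molecules at B3LYP-D3(BJ)/def2-SVP in the gas phase. The step as a whole comes to a reaction energy of 5.9 kcal/mol in electronic energy between the separate, relaxed molecules of the two sides at B3LYP-D3(BJ)/def2-SVP in the gas phase.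

Now take PBE0-D3(BJ)/def2-TZVP. What do you find there? On those geometries you find a barrier of 18.6 kcal/mol in electronic energy above the separated molecules at PBE0-D3(BJ)/def2-TZVP//B3LYP-D3(BJ)/def2-SVP in the gas phase. Going from B3LYP-D3(BJ)/def2-SVP to PBE0-D3(BJ)/def2-TZVP//B3LYP-D3(BJ)/def2-SVP, in electronic energy in the gas phase, lowers the barrier, counted from the separated molecules, by 2.0 kcal/mol. For the two sides of the step you get a reaction energy of 1.0 kcal/mol in electronic energy between the separate, relaxed molecules of the two sides at PBE0-D3(BJ)/def2-TZVP//B3LYP-D3(BJ)/def2-SVP in the gas phase.

Next comes ωB97M-V/def2-TZVP. What stands there? The computed value is a barrier of 20.6 kcal/mol in electronic energy above the separated molecules at ωB97M-V/def2-TZVP//B3LYP-D3(BJ)/def2-SVP in the gas phase. Going from B3LYP-D3(BJ)/def2-SVP to ωB97M-V/def2-TZVP//B3LYP-D3(BJ)/def2-SVP, in electronic energy in the gas phase, moves the barrier, counted from the separated molecules, by 0.0 kcal/mol: the two values count as about the same. The two sides of the step are separated by a reaction energy of 0.1 kcal/mol in electronic energy between the separate, relaxed molecules of the two sides at ωB97M-V/def2-TZVP//B3LYP-D3(BJ)/def2-SVP in the gas phase.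

The remaining level is ωB97X-D/def2-TZVP. How does the step look there? On the same geometries you have a barrier of 23.8 kcal/mol in electronic energy above the separated molecules at ωB97X-D/def2-TZVP//B3LYP-D3(BJ)/def2-SVP in the gas phase. Going from B3LYP-D3(BJ)/def2-SVP to ωB97X-D/def2-TZVP//B3LYP-D3(BJ)/def2-SVP, in electronic energy in the gas phase, raises the barrier, counted from the separated molecules, by 3.2 kcal/mol. For the step as a whole you have a reaction energy of 4.6 kcal/mol in electronic energy between the separate, relaxed molecules of the two sides at ωB97X-D/def2-TZVP//B3LYP-D3(BJ)/def2-SVP in the gas phase.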